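In the step `C[N:1]1C[CH:9]=[C:7](O)[C:2]1=[O:5]>>C[N:1]1C[CH:9]1[C:7](O)=[C:2]=[O:5]`, a methyl group sits on N1, a hydroxyl group on C7 and one hydrogen on C9, while C2 carries O5 as a carbonyl oxygen. By its class are meant the steps of two public data sets, computed anew, that share its pattern of bonds formed, broken and changed in order between the same elements. The reactant `C[N:1]1C[CH:9]=[C:7](O)[C:2]1=[O:5]` is a five-membered cyclic amide, a lactam. Its ring runs from N1 through an unlabelled methylene carbon to C9, on to C7 and C2, and back to N1. Within that ring a double bond joins C7 and C9. C2 stands between C7 and N1, and N1-C2 is the amide bond of the lactam. The hydroxyl group therefore stands on an alkene carbon directly next to the carbonyl carbon. N1 is a tertiary amide nitrogen: it bears the methyl group, the methylene carbon and C2, and it carries no hydrogen. The methylene carbon is bonded to N1 and to C9, and none of its bonds change.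

In this single step, N1-C9 forms and N1-C2 breaks. C7-C9 drops to a single bond, and C2-C7 rises to a double bond. C2-O5 is drawn as a double bond on both sides. At the saddle point N1, C2, C7 and C9 form a ring of four atoms, and C2-O5 lies outside it. The product `C[N:1]1C[CH:9]1[C:7](O)=[C:2]=[O:5]` holds a new three-membered ring, an aziridine made of N1, the methylene carbon and C9. C9 now bears the hydroxyl-carrying C7 as a substituent on that ring, and C2 is now a ketene carbon, bonded only to C7 and O5.

Both barriers are electronic energies in the gas phase, counted from the minimum at the reactant end of the path, on geometries from B3LYP-D3(BJ)/def2-SVP. The barrier of this step: 98.2 kcal/mol at B3LYP/def2-SVP; 98.4 kcal/mol at B3LYP-D3(BJ)/def2-SVP; the move, +0.2 kcal/mol. Eight of ten of the 181 steps of its class computed alike show a move between -1.1 kcal/mol and +0.1 kcal/mol, with a median of -0.4 kcal/mol: this step lies over the upper end of that span. Between B3LYP/def2-SVP and B3LYP-D3(BJ)/def2-SVP the class's median move is small, -0.4 kcal/mol: on a next step of this class computed alike it is the allowance that counts: 0.7 kcal/mol around the barrier at B3LYP/def2-SVP with the median added, as in eight of ten or more of these steps. On this step itself 98.2 kcal/mol with the median added gives 97.8 kcal/mol, 0.6 kcal/mol from the 98.4 kcal/mol at B3LYP-D3(BJ)/def2-SVP: within that allowance; the allowance is the longer of the span's two sides, so a step beyond the span's nearer end can still lie within the allowance; with nothing added the two barriers lie 0.2 kcal/mol apart; this step is one of the 181 steps counted.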